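`COC(=O)c1ccc([CH2:8][CH2:5][O:9][CH:3]=[O:2])cc1>>COC(=O)c1ccc([CH:8]=[CH2:5])cc1.[O:9]=[CH:3][OH:2]`

`C1CC1[CH2:8][CH2:5][O:9][CH:3]=[O:2]>>[OH:2][CH:3]=[O:9].C1CC1[CH:8]=[CH2:5]`

The two reactions shown share their class: either one, taken from left to right as drawn, is an ester pyrolysis (syn elimination of an acid from a carboxylic or carbonic ester).

One swap separates these two: the group on C8 is a 4-(methoxycarbonyl)phenyl ring in the 4-(methoxycarbonyl)phenyl member and a cyclopropyl ring in the cyclopropyl member. The rest I can note once for both. Left-hand side: a single molecule, a formate ester. C3 is the formyl carbon, double-bonded to O2 and singly bonded to O9; O9 is bonded to C5, C5 to C8, and C8 carries H8 and the varied group. Right-hand side: two separate molecules, formic acid and an alkene. The formic acid holds C3, O2, O9 and H8; the alkene holds C5, C8 and the varied group. Bond changes: H8-O2 forms, while H8-C8 and C5-O9 break. C8-C5 rises to a double bond, O9-C3 rises to a double bond, and C3-O2 drops to a single bond. Where the varied group sits: on the left-hand side it is bonded directly to C8, an atom whose bonds change, and C5 is the next atom along. On the right-hand side it is on C8 again, now a carbon of the alkene double bond. In the 4-(methoxycarbonyl)phenyl member, the methoxycarbonyl part stands further off, para on the ring to the carbon bonded to C8.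

Reaction energies are ranked with their signs, the more negative being the lower, and not ranked at 1.0 kcal/mol or less apart; the four numbers rest on the structures optimised in the gas phase; both reaction energies are defined alike: the difference between the separate, relaxed molecules of the two sides, with the left-hand side subtracted; only the medium changes; the reaction energies stay electronic and at B3LYP-D3(BJ)/def2-SVP.

For the reaction energy in the gas phase the calculation returns 17.5 kcal/mol for the 4-(methoxycarbonyl)phenyl member and 19.4 kcal/mol for the cyclopropyl member, so that the 4-(methoxycarbonyl)phenyl member lies 1.9 kcal/mol lower.

The 4-(methoxycarbonyl)phenyl member's reaction energy in a conductor-like polarizable continuum model of acetonitrile amounts to 14.9 kcal/mol, the cyclopropyl member's to 16.3 kcal/mol: a difference of 1.4 kcal/mol, and the 4-(methoxycarbonyl)phenyl member lies lower.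

Subtracting the 4-(methoxycarbonyl)phenyl member's reaction energy from the cyclopropyl member's gives the energy of a formal exchange: the cyclopropyl member's reaction forwards, the 4-(methoxycarbonyl)phenyl member's backwards.

Between the gas phase and the conductor-like model of acetonitrile the shifts in reaction energy are -2.6 kcal/mol for the 4-(methoxycarbonyl)phenyl member, -3.1 kcal/mol for the cyclopropyl member; with its sign, the difference is +1.9 kcal/mol before and +1.4 kcal/mol after the change, 0.5 kcal/mol apart.

For this class the count runs over 156 pairs, which draw on 168 reactions: the median sizes are 2.9 kcal/mol for the shift of a reaction energy and 0.3 kcal/mol for the change of a difference; in eight pairs out of ten the change stays at 0.6 kcal/mol or less; a lower member is named in the gas phase in 87 pairs; in the conductor-like model of acetonitrile that member stays lower in 75, gives way in none, and the call is too close in 12; this pair is part of that count.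

Given a further pair from this class, the difference in the gas phase is kept as the estimate in the conductor-like model of acetonitrile, with 0.6 kcal/mol either way covering eight cases out of ten; in 75 of the 87 ranked pairs the lower member stays the same; for a single reaction energy the median shift is 2.9 kcal/mol, two times the difference's 0.3 kcal/mol or more; whether the continuum model is right in itself, these counts do not say.

The rule, applied to this pair, misses by 0.5 kcal/mol, within the 0.6 kcal/mol allowed; the 4-(methoxycarbonyl)phenyl member stays the lower member, in the gas phase and in the conductor-like model of acetonitrile.

How often such an estimate holds was counted on some computed cases of the class; for further cases it may hold less often.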